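`CC(C)[O:7][C:4]1(CC(=O)C(F)(F)F)[N:3]=[N:8]1`

An isopropoxy group and a side chain ending in a trifluoromethyl ketone sit on the reacting carbon C4 in `CC(C)[O:7][C:4]1(CC(=O)C(F)(F)F)[N:3]=[N:8]1>>CC(C)[O:7][C:4]CC(=O)C(F)(F)F.[N:3]#[N:8]`. The step drawn here, read from left to right, is a loss of dinitrogen from a diazirine to a carbene. The reactant holds a three-membered ring of C4, N3 and N8, with a double bond between the two nitrogens and C4 as the one ring carbon. Beyond these two nitrogens, C4 bears O7 of the isopropoxy group and the methylene carbon of the side chain, and it carries no hydrogen. That methylene carbon joins C4 to the carbonyl carbon of the ketone, which in turn bears the trifluoromethyl group. Neither nitrogen carries a substituent: each is bound to C4 and to the other nitrogen alone. Two bonds break, C4-N3 and C4-N8, and these are the two links between the nitrogens and the carbon. N3 and N8 leave as one molecule, `N#N`, with a triple bond drawn between them. No new bond reaches C4. The organic product is `CC(C)[O:7][C:4]CC(=O)C(F)(F)F`, whose carbene centre C4 has two neighbours, O7 and the methylene carbon, and is drawn uncharged. Both barriers count from the reactant at its lowest located minimum, at B3LYP-D3(BJ)/def2-SVP, with geometries and harmonic frequencies of that level, as an ideal gas at 298.15 K and 1 atm; in this class one molecule passes through the saddle point. A free energy of activation holds more than the electronic barrier: the changes in zero-point energy and thermal enthalpy, and the entropy change times minus the temperature. On this step a correction of -0.6 kcal/mol links the electronic barrier, 25.8 kcal/mol, to the barrier in free energy, 25.2 kcal/mol. The corrections of 106 counted steps of the class have a median of -2.3 kcal/mol; four fifths lie from -3.0 kcal/mol to -1.3 kcal/mol; the step told here lies over that range. With 2.3 kcal/mol taken off, the electronic barrier met the barrier in free energy within 1.0 kcal/mol in at least four of five counted steps; the same serves for a further step of the class. 25.8 kcal/mol less 2.3 kcal/mol leaves 23.5 kcal/mol; computed: 25.2 kcal/mol; the gap, 1.7 kcal/mol, lies outside the margin.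

How often such an estimate holds was counted on some computed cases of the class; for further cases it may hold less often.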